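Let us start with what the board shows. We have two molecules, `[CH2:6]=[C:1](Cl)/[CH:5]=[CH:7]\[CH:11]=[CH:2]/[CH3:8]` and `[CH2:6]=[C:1](/[CH:5]=[CH:7]\[CH:11]=[CH:2]/[CH3:8])[Si](C)(C)C`, and in each of them the hydrogen H8 moves from the methyl carbon C8 to the methylene end C6. H8-C8 breaks and H8-C6 forms. Walking along the chain, C8-C2 rises to a double bond, C2-C11 drops to a single bond, C11-C7 rises to a double bond, C7-C5 drops to a single bond, C5-C1 rises to a double bond and C1-C6 drops to a single bond.

What we change is the group on C1: chlorine in the chloro member, a silicon bearing three methyl groups in the trimethylsilyl member. The group thus stands on a reacting atom. C1 belongs to both C5-C1 and C1-C6, and C6, where H8 arrives, is its direct neighbour.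

What would one expect from the structures alone? The forecaster pictured a transition state with partial negative charge on the carbon framework. The forecaster reasoned that C1 would collect part of that charge as C1-C6 lost double-bond character. The forecaster argued that a trimethylsilyl group should stabilize such a carbon through the low-lying antibonding orbitals of its silicon-carbon bonds. It thought that sigma donation from this group should loosen the terminal pi bond. A chloro group was thought to act the other way in the pi system. The forecaster expected the chlorine lone pair to strengthen the terminal double bond and to lower the reactant energy. The inductive pull of chlorine should offer only modest help to the transition state, and its lone pairs should repel the developing charge. The forecaster concluded that the trimethylsilyl member would have the lower barrier by a margin that it guessed in kilocalories.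

Now the barriers. What follows is electronic energy at ωB97M-V/def2-TZVP on geometries from B3LYP-D3(BJ)/def2-SVP in the gas phase wherever nothing else is named, with each barrier counted from the reactant at its lowest located minimum. The blind forecast that the trimethylsilyl member would have the lower barrier does not hold: the barrier in electronic energy above the reactant at its lowest located minimum at ωB97M-V/def2-TZVP//B3LYP-D3(BJ)/def2-SVP in the gas phase for the trimethylsilyl member, 26.8 kcal/mol, is higher than that for the chloro member, 24.2 kcal/mol. From one member to the other, the barrier in electronic energy above the reactant at its lowest located minimum at ωB97M-V/def2-TZVP//B3LYP-D3(BJ)/def2-SVP in the gas phase of the chloro member lies 2.6 kcal/mol below that of the trimethylsilyl member. As for the size of the gap, the blind forecast of 1.5 kcal/mol for the gap by which the trimethylsilyl member would lie below the other, both barriers taken in electronic energy above the reactant at its lowest located minimum at ωB97M-V/def2-TZVP//B3LYP-D3(BJ)/def2-SVP in the gas phase, came out 4.1 kcal/mol too large.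

Let us go to the two saddle points. Bond orders are Wiberg bond orders in the IAO basis, at B3LYP-D3(BJ)/def2-SVP. The group stands next to C6, and the bond to ask about now is H8-C6, with its partner H8-C8 at the other end of the chain. Starting with the chloro member, H8-C6 at the transition state of the chloro member, 1.38 Å, and H8-C8, 1.36 Å, are about the same, and H8-C8 and H8-C6 are about equally far along at the transition state of the chloro member. Turning to the trimethylsilyl member, H8-C6 at the transition state of the trimethylsilyl member, 1.36 Å, and H8-C8, 1.37 Å, are about the same, and at the transition state of the trimethylsilyl member, H8-C8 and H8-C6 are about equally far along. Setting the two side by side, the two members are about the same in the H8-C6 distance, the H8-C8 distance, the mean share of their change in bond order that the two forming and breaking bonds have made and the synchronicity, all at the transition state. And where on the path do these structures stand? The transition state is central in both members.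

Now the far end of the step, where we draw `C=C/C=C\C=C(/C)Cl` and `C=C/C=C\C=C(/C)[Si](C)(C)C`. For these two products, the reaction energy in electronic energy between the separate, relaxed molecules of the two sides at ωB97M-V/def2-TZVP//B3LYP-D3(BJ)/def2-SVP in the gas phase for the trimethylsilyl member, -1.8 kcal/mol, is higher than that for the chloro member, -5.1 kcal/mol. We come back to the two barriers with the method that gave us the geometries: the barrier in electronic energy above the reactant at its lowest located minimum at B3LYP-D3(BJ)/def2-SVP in the gas phase for the trimethylsilyl member, 19.5 kcal/mol, and that for the chloro member, 19.3 kcal/mol, are about the same.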